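A: On seeing `N#[C:8][CH:6](O)[CH:3]=[C:7]=O` beside `N#[C:8][C:7](=O)/[CH:3]=[CH:6]\O`, the forecaster pictured a shift of the cyano group with no hydrogen involved. It pictured C8 bridging the two carbons that it is bonded to in turn, with C3 as the hinge between them.

B: Let me read the drawn structures myself. In the reactant C8 is bonded to C6, which also carries the hydroxyl group. In the product C8 is bonded to C7, the carbon of the carbonyl group. C6-C8 breaks and C7-C8 forms. Between the two pictures, C7-C3 drops to a single bond and C6-C3 rises to a double bond. The reacting atoms C8, C6, C3 and C7 make a ring of four atoms at the saddle point.

A: The forecaster thought the cyano group would migrate readily. It reasoned that the oxygen lone pair at C6 should ease the release of C8. It also judged that C7 should accept a new bond readily. Even so, the forecaster reasoned that a bridged arrangement with two partial bonds should be costly, so the barrier was expected to be high.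

B: What of the geometry?

A: The forecaster argued that breaking and making should be balanced, so it expected two partial bonds of like length. It expected the product to be the more stable side, and on that ground the breaking bond should be a little shorter than the forming one. The forecaster concluded that the transition state would be central.

B: Then to the saddle point itself. How long are the two partial bonds?

A: The calculation gives lengths of 2.07 Å for C6-C8 and 2.03 Å for C7-C8 at the transition state.

B: And how strong are they? State the scheme before any bond order.

A: Here the charges are IAO charges and the bond orders are of Wiberg's kind, in the IAO basis, at B3LYP-D3(BJ)/def2-SVP on the data set's geometries. The calculation gives C6-C8 with a bond order of 0.37 at the transition state and C7-C8 with a bond order of 0.38. For the two bonds of the carbon skeleton it gives C7-C3 with a bond order of 1.45 and C6-C3 with a bond order of 1.18.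

B: How far has each partial bond changed?

A: On each bond's share: C6-C8 stands at 64% of its change in bond order, and C7-C8 stands at 37% of its change in bond order. On their average: the two forming and breaking bonds have made 50% of their change in bond order on average.

B: Where does the charge sit among the three carbons?

A: The calculation finds a charge of -0.14 e on C8, a charge of 0.43 e on C7 and a charge of 0.23 e on C6.

B: Now the energies. Give the convention.

A: For the energies, what follows is electronic energy at B3LYP-D3/TZVP in the gas phase wherever nothing else is named, with each barrier counted from the reactant as the data set optimised it on its own. The energies are the RGD1 data set's own, at B3LYP-D3/TZVP; the set assigned the saddle point to this reaction with a trained classifier and reports no path followed from it at a DFT level; bond orders and charges are ours, at B3LYP-D3(BJ)/def2-SVP on the data set's geometries. The data set lists this step in the opposite direction: the side told here as the reactant is the one that it lists as the product, and the barrier told here is counted from the data set's own energies of the saddle point and of that side.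

B: How high is the saddle point?

A: The calculation gives a barrier of 45.1 kcal/mol in electronic energy at B3LYP-D3/TZVP in the gas phase (above the reactant as the data set optimised it on its own).

B: And the two sides against each other?

A: The calculation gives a reaction energy in electronic energy at B3LYP-D3/TZVP in the gas phase (between the molecules of the two sides, each as the data set optimised it on its own) that comes to -18.5 kcal/mol. For the way back it gives a 63.5 kcal/mol reverse barrier in electronic energy at B3LYP-D3/TZVP in the gas phase (above the product as the data set optimised it on its own).

B: Then the verdicts, item by item. The barrier?

A: On the barrier: the blind forecast of 37.0 kcal/mol for the barrier in electronic energy at B3LYP-D3/TZVP in the gas phase (above the reactant as the data set optimised it on its own) came out 8.1 kcal/mol too low.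

B: The breaking bond?

A: On C6-C8: the blind forecast of 2.02 Å for C6-C8 at the transition state came out 0.05 Å too short, which counts as a hit.

B: The forming bond?

A: On C7-C8: the forecast of 2.12 Å for C7-C8 came out 0.09 Å too long, which counts as a hit.

B: And the look of the transition state?

A: On its position: the blind forecast that the transition state would be central holds: this is a central transition state.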